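What did the forecaster have to go on? It could see the drawn structures and the bonds that change, and it could see no number of the calculation. The substrate meets the trifluoromethyl radical here: `c1c[c:6]([cH:4][cH:1]c1C1[C@@](C(=O)OC)([C@](C(C=1O)=O)(c1ccc(O)cc1)OC)O)O.F[C:9](F)F>>O=C([C@@]1(C(=C(C(=O)[C@@]1(c1ccc(O)cc1)OC)O)C1[CH:1][C@@H:4]([C:6](O)=CC=1)[C:9](F)(F)F)O)OC`.

As drawn, the step is an attack of a small carbon radical at a carbon of a six-membered aromatic ring.

Read off the drawing, C4 is a ring carbon that bears hydrogen and sits between C1 and C6, and C6 carries a hydroxyl group. In the product C4 carries hydrogen and the trifluoromethyl group, joined through the new bond C4-C9. Two things then need knowing: how high the barrier is, and how long C4-C9 is at the saddle point.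

The forecaster pictured the radical as pyramidal, very reactive and strongly electrophilic. It reasoned that such a radical would seek an electron-rich ring. The forecaster argued that the lone pair of the hydroxyl oxygen would feed density into C4. It expected polar charge transfer from the phenol ring to the radical to lower the barrier below that for plain benzene. The forecaster thought that the large substrate would add dispersion attraction as the radical approached, and it expected that attraction to pull the saddle point down in electronic energy. It assumed that the neighbouring hydroxyl group would hinder the attack very little.

What of the forming bond? The forecaster reasoned that the gain of a strong bond should make the step clearly exothermic. It concluded that the transition state should be early and that C4-C9 should stay long.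

Now the calculation. One convention comes before any energy: gas-phase electronic energy is meant, measured from the separate molecules. Behind both geometries and energies stands OrbMol v2 (a neural network potential).

What is the barrier? The calculation yields a 2.2 kcal/mol barrier. The blind guess of 2.0 kcal/mol for the barrier lies 0.2 kcal/mol under the calculated value. The path started from one initial conformer.

What separates the two sides of the step? Their difference is a -23.7 kcal/mol reaction energy between the separate, relaxed molecules of both sides.

And the geometry: how far do the bonds around C4 change? The optimised structures have a C1-C4 length of 1.38 Å at the path's reactant end and C4-C6 at 1.39 Å at the reactant end of the path. Set beside them are C1-C4 at 1.50 Å in the path's last minimum, C4-C6 at 1.50 Å at the path's product end and C4-C9 at 1.54 Å at the product end. Then come C1-C4 at 1.41 Å at the saddle point, C4-C6 at 1.41 Å at the saddle and C4-C9 at 2.19 Å in the transition state. The forecast of 2.32 Å for C4-C9 is 0.13 Å longer than the calculated value. The potential was trained to match ωB97M-V in def2-TZVPD. To match DFT on similar steps, the energy of the separated reactants was raised by four tenths of a kcal/mol.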